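Study notes, one group changed on an alkyne partner.

Start with the drawings. One partner, `C/[N+:4]([CH2-:7])=[CH:1]\[C:9](C)=O`, has an acetyl group on C1, a methyl group on N4 and a bare methylene end at C7. The alkyne partner is `COC[C:6]#[C:5]C` in the methoxymethyl member and `CC[C:6]#[C:5]C` in the ethyl member. Both alkynes have a methyl group on C5. The whole step, drawn for the methoxymethyl member, is `C/[N+:4]([CH2-:7])=[CH:1]\[C:9](C)=O.COC[C:6]#[C:5]C>>COC[C:6]1=[C:5](C)[CH2:7][N:4](C)[C@@H:1]1[C:9](C)=O`. C1-C6 forms and C7-C5 forms in that drawing. The product has a five-membered ring containing one nitrogen.

The one change is the group on C6, an atom that gains a bond: methoxymethyl in one member, ethyl in the other. Each group reaches C6 through a methylene carbon, and in the methoxymethyl group an oxygen sits on that methylene.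

The forecaster pictured the first partner as the nucleophile, with its highest occupied orbital meeting the lowest empty orbital of the alkyne. It reasoned that an ethyl group would raise that empty orbital slightly. The forecaster expected the oxygen of the methoxymethyl group to pull through the bonds and lower the alkyne orbitals, making C6 a slightly better acceptor. The forecaster expected the methoxymethyl member to have the lower barrier. It judged the gap small, since a remote inductive pull should be weak.

Energies are given in electronic energy at ωB97M-V/def2-TZVP//B3LYP-D3(BJ)/def2-SVP in the gas phase and a barrier is counted from the separated molecules, unless something else is named. On the direction of the effect, the blind forecast that the methoxymethyl member would have the lower barrier holds: the barrier in electronic energy above the separated molecules at ωB97M-V/def2-TZVP//B3LYP-D3(BJ)/def2-SVP in the gas phase for the methoxymethyl member, 5.2 kcal/mol, is lower than that for the ethyl member, 7.5 kcal/mol. The blind forecast of 1.2 kcal/mol for the gap by which the methoxymethyl member would lie below the other, both barriers taken in electronic energy above the separated molecules at ωB97M-V/def2-TZVP//B3LYP-D3(BJ)/def2-SVP in the gas phase, came out 1.1 kcal/mol too small, which counts as a hit. Going from one member to the other, the barrier in electronic energy above the separated molecules at ωB97M-V/def2-TZVP//B3LYP-D3(BJ)/def2-SVP in the gas phase of the methoxymethyl member lies 2.3 kcal/mol below that of the ethyl member.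

Now the transition states. Bond orders are Wiberg bond orders in the IAO basis and charges are IAO charges, at B3LYP-D3(BJ)/def2-SVP. The transition state is early in both members. What sits on the atom that carries the changed group? At that atom, the charge on C6 at the transition state of the methoxymethyl member, -0.10 e, is more negative than that at the transition state of the ethyl member, -0.07 e.

What about the two forming bonds and the other reacting atoms? Here the two members are about the same in the mean share of their change in bond order that the two forming bonds have made, the charge on C1, the charge on C7, the charge on C5 and the synchronicity, all at the transition state.

And where does the step end? The calculation has it that the reaction energy in electronic energy between the separate, relaxed molecules of the two sides at ωB97M-V/def2-TZVP//B3LYP-D3(BJ)/def2-SVP in the gas phase for the methoxymethyl member, -76.1 kcal/mol, is lower than that for the ethyl member, -74.2 kcal/mol.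

A second pair of barriers goes in these notes as well: the barrier in electronic energy above the separated molecules at B3LYP-D3(BJ)/def2-SVP in the gas phase for the methoxymethyl member, 2.1 kcal/mol, is lower than that for the ethyl member, 4.3 kcal/mol.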